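The drawing is the place to begin: `C(=O)(O)C[C@@]([OH:3])(CCC)CCO.C(C)(C)[C:1](=O)[n+:6]1ccc(N2CCCC2)cc1.CC([O-:5])=O>>[O:3]([C@@](CCC)(CC(O)=O)CCO)[C:1](=O)C(C)C.[OH:5]C(C)=O.C1CN(CC1)c1cc[n:6]cc1`. On the left stand the substrate, the isobutyryl pyrrolidinopyridinium and the acetate. In the substrate, O3 and H3 make up a hydroxyl group on a tertiary carbon. That carbon also bears a propyl group, a chain with a second hydroxyl group, and a chain with a carboxylic acid. In the cation, the acyl carbon C1 is bonded to the ring nitrogen N6, which carries the positive charge. In the acetate, O5 carries the negative charge. On the right, O3 is bonded to C1 in an ester, O5 holds the former H3 in acetic acid, and N6 is a neutral ring nitrogen. O3-C1 forms, H3-O5 forms, C1-N6 breaks and O3-H3 breaks.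

The step is an acyl transfer from an acyl pyridinium ion to an alcohol, with a carboxylate taking the proton.

The forecaster had the drawings, the bonds that change, the method and the questions, but no number. The forecaster pictured one transition state close to tetrahedral at C1. The forecaster expected the pyrrolidine group to make the pyridinium less electrophilic. The forecaster judged that the main source of the barrier would be a tertiary carbinol carbon having to approach a carbonyl that carries a branched isopropyl group. It guessed a value for the barrier from these two points.

The forecaster reasoned that the proton should be largely transferred to the acetate at the transition state. It thought O3 should then be alkoxide-like and able to bond firmly to C1. The forecaster expected the forming O3-C1 bond to be fairly advanced, yet it expected that bond to be long. The pyridine was thought to be an excellent leaving group. The forecaster argued that C1-N6 should loosen early and stretch well beyond its normal length.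

Both energies and geometries come from OrbMol v2, a neural network potential. The potential imitates ωB97M-V with def2-TZVPD. A small network taught on like steps at the potential's target DFT level adjusted the electronic energies and left the geometries unchanged. Counting starts at the path's first minimum, in gas-phase electronic energy; at the start of the path the molecules form one complex.

How high is the step? The calculation comes out with a 13.1 kcal/mol barrier. The blind guess of 13.0 kcal/mol for the barrier lies 0.1 kcal/mol under the calculated value. The step as a whole shows a -11.4 kcal/mol reaction energy, between the two end minima, with the products still together as one complex. A single conformer and arrangement of the partners was followed, and a lower one is not ruled out.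

Now the bonds, one at a time. GFN2-xTB yielded the Wiberg bond orders. The proton comes up for inspection with the reactant, which has O3-H3 of length 1.00 Å at the path's start. The transition state carries O3-H3 measuring 1.32 Å at the saddle, with an O3-H3 bond order of 0.27. On the acetate side, the same structure has H3-O5 measuring 1.12 Å in the transition state, with an H3-O5 bond order of 0.55. The acetic acid of the product has H3-O5 measuring 0.98 Å at the path's end.

The new ester bond is the next one to read. The product has O3-C1 measuring 1.36 Å at the product end of the path. The transition state carries an O3-C1 bond order of 0.33 at the saddle point, with O3-C1 measuring 1.98 Å at the saddle point. The forecast of 1.80 Å for O3-C1 is 0.18 Å shorter than the calculated value.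

The bond to the ring nitrogen remains. The reactant has C1-N6 of length 1.47 Å at the reactant end of the path. The transition state carries a C1-N6 bond order of 0.81 in the transition state, with C1-N6 at 1.54 Å at the saddle point. The guess of 1.80 Å for C1-N6 is 0.26 Å longer than the calculated value. Electronic energies contain no zero-point energy, and a hydrogen moves in this step. At the end of this path the pyridine has left the carbon; a shallow tetrahedral adduct on the way is not ruled out at the reference level.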